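As drawn in `CN(C)C(=O)[C@@H]1C[C@H:3]2[N:2]=[N:9][C@:7]1(C)[N:6]=[N:4]2>>CN(C)C(=O)[C@@H]1C[CH:3]=[N:2][N:9]=[C:7]1C.[N:4]#[N:6]`, C7 carries a methyl group and stands next to the ring carbon that bears the dimethylamide group, while C3 carries one hydrogen and stands next to the ring methylene. Three bridges join C3 and C7: the nitrogen pair N2 and N9, the nitrogen pair N4 and N6, and the two-carbon bridge with the amide on it. As drawn, from left to right, this step is a retro-Diels-Alder loss of dinitrogen from the bicyclic adduct of an azine and an alkene. Two bonds break, C7-N6 and N4-C3, and N4 and N6 leave as dinitrogen, with N4-N6 rising to a triple bond. In the ring that remains, C7-N9 rises to a double bond, C3-N2 rises to a double bond, and N2-N9 drops to a single bond. The methyl group stays on C7 in the product, and the dimethylamide group stays on its ring carbon.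

Which number is meant when one speaks of the barrier of this step? How far does that number move with the kind of energy, and how far with the starting point of the count? Energies are given in electronic energy at ωB97M-V/def2-TZVP//B3LYP-D3(BJ)/def2-SVP in the gas phase, unless something else is named, and a barrier is counted from the reactant at its lowest located minimum. For the loss of dinitrogen the calculation finds a barrier in electronic energy above the reactant at its lowest located minimum at ωB97M-V/def2-TZVP//B3LYP-D3(BJ)/def2-SVP in the gas phase that comes to 12.5 kcal/mol.

Zero-point energy is the first correction, and with it the step has a barrier in electronic energy with zero-point energy above the reactant at its lowest located minimum at ωB97M-V/def2-TZVP//B3LYP-D3(BJ)/def2-SVP in the gas phase that comes to 10.7 kcal/mol. The enthalpy comes next, as a barrier in enthalpy above the reactant at its lowest located minimum at ωB97M-V/def2-TZVP//B3LYP-D3(BJ)/def2-SVP in the gas phase that comes to 10.9 kcal/mol. Free energy then enters, with a barrier in free energy (harmonic, 1 atm) above the reactant at its lowest located minimum at ωB97M-V/def2-TZVP//B3LYP-D3(BJ)/def2-SVP in the gas phase that comes to 10.4 kcal/mol.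

The treatment of low modes after Grimme gives each vibration an entropy between that of a harmonic oscillator and that of a free rotor, closer to the rotor the softer the vibration, and it leaves zero-point energy and enthalpy harmonic. This treatment yields a barrier in free energy (low modes after Grimme, 1 atm) above the reactant at its lowest located minimum at ωB97M-V/def2-TZVP//B3LYP-D3(BJ)/def2-SVP in the gas phase that comes to 10.4 kcal/mol. The standard state is the remaining choice, and the harmonic route to it gives a barrier in free energy (harmonic, 1 M) above the reactant at its lowest located minimum at ωB97M-V/def2-TZVP//B3LYP-D3(BJ)/def2-SVP in the gas phase that comes to 10.4 kcal/mol. The route through the low modes gives a barrier in free energy (low modes after Grimme, 1 M) above the reactant at its lowest located minimum at ωB97M-V/def2-TZVP//B3LYP-D3(BJ)/def2-SVP in the gas phase that comes to 10.4 kcal/mol.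

From where is the barrier counted? The path has a zero of its own, the minimum at its reactant end, and from there the calculation gives a barrier in electronic energy above the minimum at the reactant end of the path at ωB97M-V/def2-TZVP//B3LYP-D3(BJ)/def2-SVP in the gas phase that comes to 12.5 kcal/mol.

Where does the step lead? The step shows a reaction energy of -37.1 kcal/mol in electronic energy between the minima at the two ends of the path at B3LYP-D3(BJ)/def2-SVP in the gas phase. The step has a reaction energy of -39.4 kcal/mol in electronic energy between the minima at the two ends of the path at ωB97M-V/def2-TZVP//B3LYP-D3(BJ)/def2-SVP in the gas phase.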